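`CC(C)(C)[C:3]#[N+:2][S-:8].[CH:1]#[CH:4]`

I start with what the drawings show. The first reagent is a short chain of three atoms, C3, N2 and S8, with a tert-butyl group on C3 at one end and a bare sulfur at the other. N2 carries the formal plus charge and S8 the formal minus, and the link from C3 to N2 is drawn as a triple bond. The other reagent is acetylene, `[CH:1]#[CH:4]`: C1 and C4 are joined by a triple bond, and each carries one hydrogen and nothing else. So the one group near any reacting atom is the tert-butyl group, and it stands right on C3, the carbon that has to pick up a new bond.

The product tells me what has to happen. It is a five-membered ring, and the tert-butyl group stays on the carbon it started on. C3-C1 forms and S8-C4 forms, so both ends of the three-atom chain get tied to the two ends of acetylene. C3-N2 and C1-C4 remain in the ring, and neither is drawn as a triple bond there.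

The drawings give bonds and groups; they give neither a height nor a sequence. Two things are open for anyone planning this reaction. Where along the way does the transition state lie? And do the two new bonds change together, or one after the other?

To follow the path I need the yardsticks. Barriers are counted from the complex of the two partners; unless something else is named they are given in electronic energy, in the gas phase, at B3LYP-D3(BJ)/def2-SVP. Bond orders are Wiberg bond orders in the IAO basis and charges are IAO charges.

Take the stretch of the path where the bonds change, begin near its reactant end, and put a ruler on the gaps between C3 and C1 and between S8 and C4. 3% into the stretch of the path in which the bonds change, the electronic energy at B3LYP-D3(BJ)/def2-SVP in the gas phase stands at 9.7 kcal/mol above the complex of the two partners; C3-C1 is 2.59 Å long (bond order 0.07), S8-C4 is 2.95 Å long (0.09).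

Now the top of the climb. The transition state comes at 22% of the stretch of the path in which the bonds change, and judged by how far the bond changes have come, the transition state is early. The point to read here is the saddle itself, with the same two gaps in view. 22% into the stretch of the path in which the bonds change, the electronic energy at B3LYP-D3(BJ)/def2-SVP in the gas phase stands at 12.7 kcal/mol above the complex of the two partners; C3-C1 is 2.30 Å long (bond order 0.23), S8-C4 is 2.78 Å long (0.22). The saddle gives the reaction a barrier in electronic energy above the complex of the two partners at B3LYP-D3(BJ)/def2-SVP in the gas phase that comes to 12.7 kcal/mol. Right beside it stands a barrier in electronic energy above the complex of the two partners at ωB97M-V/def2-TZVP//B3LYP-D3(BJ)/def2-SVP in the gas phase that comes to 15.9 kcal/mol.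

Next, the pair of new bonds. At the saddle, C3-C1 and S8-C4 are about equally far along at the transition state. Each bond also has its own mark on the stretch: C3-C1 reaches half of its change at 44% of the stretch of the path in which the bonds change, and S8-C4 reaches half of its change at 48% of that stretch. For the shape of the whole profile, the path runs in one stage.

The last place to look is the product end of the stretch, where the two gaps have become ring bonds. 98% into the stretch of the path in which the bonds change, the electronic energy at B3LYP-D3(BJ)/def2-SVP in the gas phase stands at 68.9 kcal/mol below the complex of the two partners; C3-C1 is 1.46 Å long (bond order 1.18), S8-C4 is 1.88 Å long (1.11).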